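`COC(=O)[CH2:8][CH2:6][S@:7](C)=[O:9]`

As drawn, the methyl ester group sits on C8, and the neighbouring carbon C6 bears S7, the sulfur of a methyl sulfoxide whose oxygen is O9: `COC(=O)[CH2:8][CH2:6][S@:7](C)=[O:9]>>COC(=O)[CH:8]=[CH2:6].C[S:7][OH:9]`. The step drawn here, read from left to right, is a sulfoxide syn elimination. The reactant `COC(=O)[CH2:8][CH2:6][S@:7](C)=[O:9]` is a methyl ester with a two-carbon chain ending in that sulfoxide. S7 is its stereocentre, drawn with a defined configuration. C8 is a methylene carbon, and one of its hydrogens is H8. On the product side stand methyl acrylate, `[CH2:6]=[CH:8]C(=O)OC`, and methanesulfenic acid, `C[S:7][OH:9]`, in which the sulfur S7 carries a hydroxyl group made up of O9 and the former H8. One new bond appears, H8-O9. Two bonds are gone: H8-C8 breaks and C6-S7 breaks. C8-C6 rises to a double bond, with C6 as a terminal methylene end of the alkene. The sulfur-oxygen bond, drawn double in the reactant, is drawn single in methanesulfenic acid. Throughout this class one molecule becomes two; a single level serves throughout, B3LYP-D3(BJ)/def2-SVP in the gas phase, for geometries and harmonic frequencies too; both reaction energies are taken between the separate, relaxed molecules of the two sides, the reactant side's energy being taken off the product side's. This step's reaction energy is 12.7 kcal/mol in electronic energy and 10.1 kcal/mol with zero-point energy: a correction of -2.6 kcal/mol. The correction is a change in zero-point energy, the energy that every vibration keeps even at absolute zero: where one molecule splits, some of its vibrations turn into translation and rotation of the two parts, which takes from the product side's zero-point energy. Taking every class together, over 8,144 computed steps in which one molecule becomes two, none larger than 24 non-hydrogen atoms, the correction has a median of -3.8 kcal/mol, and four in five lie between -5.0 kcal/mol and -2.4 kcal/mol; without a class to go by, the estimate is the electronic reaction energy less 3.8 kcal/mol, give or take 1.4 kcal/mol. Set apart as this class, 93 counted steps show a median correction of -2.9 kcal/mol, with -3.2 kcal/mol to -2.5 kcal/mol for four in five; the step told here stands inside that range. With the class known, take 2.9 kcal/mol off a further step's electronic reaction energy to get the one with zero-point energy, with a margin of 0.4 kcal/mol, as far as that range reaches from the median; a margin here is on the correction alone, not on the reaction energy's own accuracy. For this step the count of molecules alone leads to 8.9 kcal/mol, the calculation to 10.1 kcal/mol: a gap of 1.2 kcal/mol, inside the count's margin of 1.4 kcal/mol. The class's rule on this step: 12.7 kcal/mol less 2.9 kcal/mol gives 9.8 kcal/mol, 0.3 kcal/mol from the computed 10.1 kcal/mol, inside the class's margin of 0.4 kcal/mol; of the two the class's rule lands nearer.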